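Good morning, everyone. Take this reaction: `Clc1ccc(/[CH:8]=[CH:6]\[CH2:2][O:9][C:4]#[N:5])cc1>>Clc1ccc([C@H:8]([N:5]=[C:4]=[O:9])[CH:6]=[CH2:2])cc1`. As drawn, from left to right, this step is a [3,3]-sigmatropic rearrangement of an allylic cyanate or thiocyanate to an isocyanate or isothiocyanate. What comes to mind when you see those two structures? The forecaster thought at once of a cyclic array of six atoms with partial bonds at both ends. Check that on the drawing. On the left, C2 carries O9, O9 carries the cyano carbon C4, and C4 ends in the nitrile nitrogen N5. C6 and C8 share the alkene, and C8 holds the chlorophenyl ring. On the right, N5 sits on C8, C4 stands between N5 and O9, N5-C4 has dropped from triple to double, C4-O9 has risen from single to double, and the alkene now joins C2 and C6. So N5-C8 forms and O9-C2 breaks.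

What about the height of the barrier? The forecaster reasoned that the chlorophenyl ring would lose its conjugation with the alkene on the way to the product. That loss should make the step less downhill and should raise the barrier. The forecaster also expected the breaking of O9-C2 to run ahead of the making of N5-C8. Positive charge should then build on the allyl fragment and spread onto C8 and the aryl ring, and that should keep the barrier from climbing much. From these two effects the forecaster inferred a value for the barrier. And the lengths? The forecaster argued that the aryl group's stabilising of cationic character at C8 would leave the forming N5-C8 bond long, and it expected the breaking O9-C2 bond to be stretched as well. The forecaster judged the transition state central because the product should lie much lower in energy and the geometry should sit partway between.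

Now to the calculation, and to the energies. Here the level is ωB97M-V/def2-TZVP//B3LYP-D3(BJ)/def2-SVP in the gas phase, energies are told in electronic energy and a barrier is measured from the reactant at its lowest located minimum, save where something else is named. Where does the step end up? Here you get a reaction energy of -25.1 kcal/mol at ωB97M-V/def2-TZVP//B3LYP-D3(BJ)/def2-SVP in the gas phase, in electronic energy, between the reactant and the product, each at its lowest located minimum. How high is the climb on the way there? One set of structures, the saddle point and the minima on both sides as optimised at B3LYP-D3(BJ)/def2-SVP, gives a barrier in electronic energy above the reactant at its lowest located minimum in the gas phase of 14.4 kcal/mol at B3LYP-D3(BJ)/def2-SVP, 15.9 kcal/mol at B3LYP/6-31G(d), 21.3 kcal/mol at M06-2X/6-311+G(d,p), 21.6 kcal/mol at ωB97X-D/def2-SVP and 19.2 kcal/mol at ωB97M-V/def2-TZVP. The blind forecast of 24.0 kcal/mol for the barrier in electronic energy above the reactant at its lowest located minimum at ωB97M-V/def2-TZVP//B3LYP-D3(BJ)/def2-SVP in the gas phase was 4.8 kcal/mol too high.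

Now the geometry of the saddle point. Take the bond that breaks: the path runs from an O9-C2 distance of 1.46 Å at the reactant end of the path to an O9-C2 distance of 2.05 Å at the transition state. The forecast of 2.00 Å for O9-C2 was 0.05 Å too short, which counts as a hit. Turn to the bond that forms, read from the other end of the path: the calculation has an N5-C8 distance of 1.45 Å at the product end of the path, then an N5-C8 distance of 2.56 Å at the transition state. The forecast of 2.30 Å for N5-C8 was 0.26 Å too short.

How far has each bond come at that point? The bond orders are of Wiberg's kind, in the IAO basis and the charges are IAO charges, at B3LYP-D3(BJ)/def2-SVP. The saddle point carries an N5-C8 bond order of 0.13 at the transition state and an O9-C2 bond order of 0.33. On the cyanate side you find a C4-O9 bond order of 1.50 and an N5-C4 bond order of 2.41. On the allyl side you find a C2-C6 bond order of 1.42 and a C6-C8 bond order of 1.50. N5-C8 stands at 14% of its change in bond order, and O9-C2 stands at 61% of its change in bond order. On average the two forming and breaking bonds stand at 38% of their change in bond order. The blind forecast that the transition state would be central does not hold: the saddle point is early.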